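`[CH:8]#[CH:2].c1cncc([S:9][OH:7])c1>>c1cncc([S@:9]([CH:2]=[CH2:8])=[O:7])c1`

`[CH:8]#[CH:2].COC(OC)[S:9][OH:7]>>COC(OC)[S@@:9]([CH:2]=[CH2:8])=[O:7]`

One class holds both reactions shown: taken from left to right as drawn, either one is a syn addition of a sulfenic acid to an alkyne over five centres, giving the vinyl sulfoxide.

The single change between the two structures is the group on S9: a 3-pyridyl group in the 3-pyridyl member, a dimethoxymethyl group in the dimethoxymethyl member. In the 3-pyridyl member, a ring carbon of the pyridine is the atom bonded to S9; in the dimethoxymethyl member, it is the carbon that bears the two methoxy groups. In both members, the left-hand side holds two molecules: acetylene, with C8 and C2 joined by a triple bond, and the sulfenic acid, in which S9 is bonded to O7 and O7 carries H7. The right-hand side holds one molecule, the vinyl sulfoxide. It has two bonds that the left-hand side lacks: C2-S9, which ties the vinyl group to sulfur, and C8-H7, which places the acid's hydrogen on the terminal carbon of that vinyl group. O7-H7 is gone. C8-C2 is a double bond on the right-hand side, and the sulfur-oxygen bond, single on the left-hand side, is drawn double there. On both sides the changed group is bonded directly to S9, one of the atoms whose bonds change.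

The structures of reactants and products were optimised once, at B3LYP-D3(BJ)/def2-SVP, and both levels use them; neither the kind of energy nor the medium changes: each number is an electronic reaction energy in the gas phase; either member's reaction energy is a difference between the separate, relaxed molecules of the two sides: right-hand side less left-hand side; which member has the lower, that is the more negative, reaction energy is said only for differences above 1.0 kcal/mol.

The reaction energies at B3LYP-D3(BJ)/def2-SVP are -25.9 kcal/mol (the 3-pyridyl member) and -28.1 kcal/mol (the dimethoxymethyl member): a difference of 2.2 kcal/mol, and the dimethoxymethyl member lies lower.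

At ωB97M-V/def2-TZVP, -30.6 kcal/mol is computed as the reaction energy of the 3-pyridyl member, -31.4 kcal/mol as that of the dimethoxymethyl member: a difference of 0.8 kcal/mol, too close to call.

On paper, the dimethoxymethyl member's reaction forwards and the 3-pyridyl member's backwards add up to an exchange, whose energy is the dimethoxymethyl member's reaction energy less the 3-pyridyl member's.

The 3-pyridyl member's reaction energy shifts by -4.7 kcal/mol between B3LYP-D3(BJ)/def2-SVP and ωB97M-V/def2-TZVP; the dimethoxymethyl member's shifts by -3.3 kcal/mol; that takes the difference from -2.2 kcal/mol to -0.8 kcal/mol: a change of 1.4 kcal/mol.

The count for this class covers 279 pairs built from 200 reactions: 0.6 kcal/mol is the median size of a difference's change, 4.4 kcal/mol that of a reaction energy's shift; in eight pairs out of ten the change is 1.4 kcal/mol or less; 191 pairs can be ranked at B3LYP-D3(BJ)/def2-SVP, and at ωB97M-V/def2-TZVP the ranking is unchanged in 159, reversed in none and lost, as too close, in 32; this pair was itself counted for the class.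

Given a further pair from this class, estimate the difference at ωB97M-V/def2-TZVP by the one at B3LYP-D3(BJ)/def2-SVP; eight times out of ten the two lie within 1.4 kcal/mol; the ranking is kept in 159 of 191 ranked pairs; a difference changes by 0.6 kcal/mol in the median, a reaction energy on its own shifts by 4.4 kcal/mol: at least twice as much; agreement between the two settings is counted; the accuracy of either level is a separate matter.

The rule, applied to this pair, misses by 1.4 kcal/mol, within the 1.4 kcal/mol allowed; at B3LYP-D3(BJ)/def2-SVP the lower reaction energy belongs to the dimethoxymethyl member; at ωB97M-V/def2-TZVP the call is too close.

How often such an estimate holds was counted on some computed cases of the class; for further cases it may hold less often.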